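In `FC(F)(F)[C:5]#[N+:8][S-:1].CC[C:7](C1CC1)=[O:9]>>CC[C@:7]1(C2CC2)[S:1][N:8]=[C:5](C(F)(F)F)[O:9]1`, which bonds have to be made and broken, and what sits at the atoms that react?

The step drawn here, read from left to right, is a 1,3-dipolar cycloaddition of a nitrile sulfide to a carbonyl group.

Two bonds have to be made, C5-O9 and S1-C7, and none breaks outright. C5-N8 is a triple bond on the left and a double bond on the right, and O9-C7 drops to a single bond. The molecule that carries S1 is a nitrile sulfide, a chain of C5, N8 and S1, with a formal plus charge on N8, a formal minus charge on S1 and a trifluoromethyl group on C5. The other molecule is a ketone, and its carbonyl carbon C7 bears an ethyl group and a cyclopropyl group. O9 joins the C5 end of the chain, and S1 joins C7. Both formal charges are gone in the product. There C7 has four different neighbours, O9, S1, the ethyl group and the cyclopropyl group, and it is drawn as a stereocentre. The product contains a five-membered ring of sulfur, nitrogen, carbon, oxygen and carbon.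

Every barrier here is an electronic energy at B3LYP-D3(BJ)/def2-SVP; every structure stays as optimised in the gas phase; a solvent model changes the energy alone; a barrier is counted from the separated molecules. This step has a barrier of 3.7 kcal/mol in the gas phase and one of 6.1 kcal/mol in a conductor-like polarizable continuum model of acetonitrile, and the shift is +2.4 kcal/mol. In the class as counted, 49 steps, the barrier shifts by a median of +3.8 kcal/mol, in eight of ten steps by +2.1 kcal/mol to +5.4 kcal/mol; this step, itself counted, lies within that span. If a further step of this class is in question, to get the barrier in the conductor-like model of acetonitrile, add 3.8 kcal/mol to the one in the gas phase; the margin that goes with the estimate is 1.7 kcal/mol, the farthest that the span runs from its median; that margin is on the change of medium alone. On the present step 3.7 kcal/mol plus 3.8 kcal/mol comes out at 7.5 kcal/mol; in the conductor-like model of acetonitrile the calculation finds 6.1 kcal/mol; the gap, 1.4 kcal/mol, lies inside the margin; with nothing added the gap would be 2.4 kcal/mol.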